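`Br[C:6]#[N+:8][O-:5].COC(=O)c1cccc(/[CH:7]=[N:3]/C)c1`

We have two bonds to make, C6-N3 and O5-C7, and none to break outright, in the step we draw here: `Br[C:6]#[N+:8][O-:5].COC(=O)c1cccc(/[CH:7]=[N:3]/C)c1>>COC(=O)c1cccc([C@H:7]2[O:5][N:8]=[C:6](Br)[N:3]2C)c1`. Let us read the left side slowly. C6 carries the bromine and is triply bonded to N8, which has the formal positive charge, and N8 carries O5, which has the formal negative charge. In the partner, C7 bears the ring with the ester group and is doubly bonded to N3, which bears the methyl group. N3-C7 drops to a single bond. C6-N8 is drawn triple on the left and double on the right. On the right, C7, O5, N8, C6 and N3 close a five-membered ring.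

As drawn, from left to right, this step is a 1,3-dipolar cycloaddition of a nitrile oxide to an imine.

Between the two sides lies a saddle point, where the reacting atoms form a ring of five atoms. That saddle point and the minima on both sides are optimised at B3LYP-D3(BJ)/def2-SVP, in the gas phase. Every other level on our board is a single point on those geometries. So we have three questions to put. How high is the saddle point at each level? What does the reaction energy come to at each level? And how far does each barrier stand from the one at the geometry's own level?

One convention to fix now: unless something else is named, barriers are counted from the separated molecules and given in electronic energy, in the gas phase, at B3LYP-D3(BJ)/def2-SVP. Our reference entry is a 3.6 kcal/mol barrier above the separated molecules, in electronic energy at B3LYP-D3(BJ)/def2-SVP in the gas phase. We take the single points one by one. The first entry on the board is a 10.8 kcal/mol barrier above the separated molecules, in electronic energy at B3LYP/6-31G(d)//B3LYP-D3(BJ)/def2-SVP in the gas phase. The second entry is a 7.8 kcal/mol barrier above the separated molecules, in electronic energy at M06-2X/6-31G(d)//B3LYP-D3(BJ)/def2-SVP in the gas phase. The third entry is an 11.1 kcal/mol barrier above the separated molecules, in electronic energy at M06-2X/def2-TZVP//B3LYP-D3(BJ)/def2-SVP in the gas phase. The fourth entry is an 8.2 kcal/mol barrier above the separated molecules, in electronic energy at ωB97M-V/def2-TZVP//B3LYP-D3(BJ)/def2-SVP in the gas phase.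

Now we turn to the far end of the path, the product against the two starting molecules. Our reference entry here is a reaction energy that comes to -43.0 kcal/mol between the separate, relaxed molecules of the two sides, in electronic energy at B3LYP-D3(BJ)/def2-SVP in the gas phase. The single points come in the same order, beginning with a reaction energy that comes to -39.3 kcal/mol between the separate, relaxed molecules of the two sides, in electronic energy at B3LYP/6-31G(d)//B3LYP-D3(BJ)/def2-SVP in the gas phase. Beneath it we write a reaction energy that comes to -53.0 kcal/mol between the separate, relaxed molecules of the two sides, in electronic energy at M06-2X/6-31G(d)//B3LYP-D3(BJ)/def2-SVP in the gas phase. The third line holds a reaction energy that comes to -46.6 kcal/mol between the separate, relaxed molecules of the two sides, in electronic energy at M06-2X/def2-TZVP//B3LYP-D3(BJ)/def2-SVP in the gas phase. The fourth line holds a reaction energy that comes to -50.2 kcal/mol between the separate, relaxed molecules of the two sides, in electronic energy at ωB97M-V/def2-TZVP//B3LYP-D3(BJ)/def2-SVP in the gas phase.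

That leaves the third question, so we return to the barriers and take each single point against the reference, in the same order as before. To begin, going from B3LYP-D3(BJ)/def2-SVP to B3LYP/6-31G(d)//B3LYP-D3(BJ)/def2-SVP, in electronic energy in the gas phase, raises the barrier, counted from the separated molecules, by 7.2 kcal/mol. Next on the board, going from B3LYP-D3(BJ)/def2-SVP to M06-2X/6-31G(d)//B3LYP-D3(BJ)/def2-SVP, in electronic energy in the gas phase, raises the barrier, counted from the separated molecules, by 4.2 kcal/mol. In the third line, going from B3LYP-D3(BJ)/def2-SVP to M06-2X/def2-TZVP//B3LYP-D3(BJ)/def2-SVP, in electronic energy in the gas phase, raises the barrier, counted from the separated molecules, by 7.5 kcal/mol. And in the fourth line, going from B3LYP-D3(BJ)/def2-SVP to ωB97M-V/def2-TZVP//B3LYP-D3(BJ)/def2-SVP, in electronic energy in the gas phase, raises the barrier, counted from the separated molecules, by 4.6 kcal/mol.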